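Notes to self on a fragmentation, forecast against calculation. The forecaster saw the drawn structures, the list of changing bonds, the level and the medium. It saw no computed energy, no geometry, no bond order. The reaction is `C/[C:3]([OH:8])=[C:7](\C)[C:4](N)=O>>C[C:3]#[C:7]C.N[C:4](=O)[OH:8]`. The reactant `C/[C:3]([OH:8])=[C:7](\C)[C:4](N)=O` carries a hydroxyl group on C3, a double bond from C3 to C7, and an amide carbon C4 attached to C7. The products are `C[C:3]#[C:7]C` and `N[C:4](=O)[OH:8]`. Reading the drawings: the hydroxyl oxygen O8 leaves C3 and ends up on C4, so C3-O8 breaks and C4-O8 forms. C4-C7 breaks, which frees the amide carbon from the carbon skeleton. The atoms C3, O8, C4 and C7 are the ones that react, and they form a ring of four atoms at the transition state.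

Now the reasoning of the forecast. The forecaster pictured a shift of oxygen joined to a retro-addition in a four-center ring. It reasoned that orbital overlap in such a ring should be poor, so the step should belong to the thermally difficult class. The forecaster argued that the methyl groups would offer no help to charge separation in the ring. It thought that the amino group would donate into the carbonyl, so that C4 should be a poorer target for the incoming oxygen. From these points it guessed a barrier typical of forbidden four-center rearrangements. The forecaster assumed that the products would lie above the conjugated reactant, so the transition state should be product-like. On the geometry it expected the breaking carbon-oxygen bond to be stretched and the forming one to be already quite short.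

On to the calculation, geometry at the start. In the reactant minimum the optimised structure has a C3-O8 distance of 1.32 Å at the reactant end of the path and a C4-C7 distance of 1.47 Å. For the oxygen's old bond, the saddle point shows a C3-O8 distance of 2.04 Å at the transition state. The forecast of 1.90 Å for C3-O8 is 0.14 Å shorter than the calculated value and counts as a hit. The new bond to the amide carbon comes next, with a C4-O8 distance of 1.58 Å; for reference, the same contact ends as a C4-O8 distance of 1.36 Å at the product end of the path. As to this forming bond, the blind forecast of 1.82 Å for C4-O8 at the transition state is 0.24 Å longer than the calculated value. The carbon-carbon bond that has to go is found with a C4-C7 distance of 1.74 Å.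

How far has each bond come? A convention is needed here: the bond orders are of Wiberg's kind, in the IAO basis and the charges are IAO charges, at B3LYP-D3(BJ)/def2-SVP. By that count the ring holds C4-O8 with a bond order of 0.66 at the transition state, C4-C7 with a bond order of 0.57 and C3-O8 with a bond order of 0.28. The bond between the two alkyne carbons appears as C3-C7 with a bond order of 2.12. In terms of progress, C3-O8 has covered 77% of the way to its product bond order, and C4-O8 has covered 63% of the way to its product bond order. For the carbon-carbon bond, C4-C7 has covered 48% of the way to its product bond order. At the transition state, C3-O8 is further along than C4-C7, and at the transition state, C4-C7 is less advanced than C4-O8. Over the whole set, the three forming and breaking bonds have made 62% of their change in bond order on average at the transition state. Regarding the position along the path, the blind forecast that the transition state would be late holds: the transition state is late.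

A look at the charges, reactant beside saddle point. The oxygen goes from O8 with a charge of -0.46 e at the reactant end of the path to O8 with a charge of -0.57 e at the transition state. The amide carbon goes from C4 with a charge of 0.41 e at the reactant end of the path to C4 with a charge of 0.55 e at the transition state.

Energies come at the end of these notes. The convention: energies are given in electronic energy at ωB97M-V/def2-TZVP//B3LYP-D3(BJ)/def2-SVP in the gas phase, unless something else is named, and a barrier is counted from the minimum at the reactant end of the path. Between the two ends the calculation finds a reaction energy of 30.1 kcal/mol in electronic energy between the minima at the two ends of the path at ωB97M-V/def2-TZVP//B3LYP-D3(BJ)/def2-SVP in the gas phase. The climb to the four-membered saddle point is a barrier in electronic energy above the minimum at the reactant end of the path at ωB97M-V/def2-TZVP//B3LYP-D3(BJ)/def2-SVP in the gas phase that comes to 94.1 kcal/mol. For my calibration, the blind forecast of 58.0 kcal/mol for the barrier in electronic energy above the minimum at the reactant end of the path at ωB97M-V/def2-TZVP//B3LYP-D3(BJ)/def2-SVP in the gas phase lies 36.1 kcal/mol under the calculated value.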